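Look at what sits on the reacting atoms in the reaction as drawn: `O=[S:2]1(=O)[CH2:4][C:6](F)=[C:5](Cl)[CH2:8]1>>O=[S:2]=O.F[C:6](=[CH2:4])[C:5](Cl)=[CH2:8]`. The step drawn here, read from left to right, is a cheletropic loss of sulfur dioxide from a 3-sulfolene to a diene.

Take the left side, the reactant. What do you see at sulfur? S2 carries two oxygens, each by a double bond, and it stands in a five-membered ring, bonded to two ring carbons, C4 and C8. Both of those are methylene groups, with two hydrogens apiece and no other substituent. Read round the ring from C4 and you reach C6, which bears a fluorine; next comes C5, which bears a chlorine; then C8, and you are back at S2. C6 and C5 are the two doubly bonded carbons of the ring, and neither of them carries a hydrogen. The ring therefore has two different halves: the fluorine stands next to C4, the chlorine next to C8.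

Which bonds have to change? Two bonds break, C4-S2 and C8-S2, and these are the two bonds that tie S2 to carbon, so S2 ends up with its two oxygens alone, as sulfur dioxide. No bond forms between atoms that were apart. The rest of the change lies in the carbon chain: C4-C6 rises to a double bond, C5-C8 rises to a double bond, and C6-C5 drops to a single bond. What is new in the organic product? The ring is gone: you have a chain of four carbons with a methylene end at C4 and another at C8, the fluorine on C6 and the chlorine on C5.

In this class one molecule passes through the saddle point; level, geometries and harmonic frequencies: B3LYP-D3(BJ)/def2-SVP, gas phase; both barriers count from the reactant at its lowest located minimum. Zero-point energy is what a molecule's vibrations keep at absolute zero; a barrier takes in its change from starting point to saddle point. A correction of -2.3 kcal/mol leads from 19.5 kcal/mol in electronic energy to 17.2 kcal/mol with zero-point energy. Over 488 counted reactions of the class: a median of -2.0 kcal/mol, -2.2 kcal/mol to -1.7 kcal/mol for four in five. Taking 2.0 kcal/mol off the electronic barrier of each of these reactions gave the one with zero-point energy to within 0.3 kcal/mol in at least four cases in five: the margin to keep. Here: 17.5 kcal/mol with the median correction, 17.2 kcal/mol by the calculation: 0.3 kcal/mol apart, inside the margin. This step's electronic barrier is better taken from ωB97M-V/def2-TZVP, which on the same geometries gives 34.0 kcal/mol.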